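The forecaster could see the structures, the list of bonds that change, the level and the medium of the calculation; it could not see a single computed energy, length or charge. The step as drawn is `CC(=O)N(C)[CH2:1][C:3](=O)[CH:8]=[N+:9]=[N-:2]>>CC(=O)N(C)[CH2:1][CH:8]=[C:3]=O.[N:9]#[N:2]`.

The step drawn here, read from left to right, is a Wolff rearrangement.

Read the left side from the amide end. An acetyl group sits on a nitrogen that also carries a methyl group and the methylene carbon C1. C1 is bonded to the carbonyl carbon C3, and C3 is bonded to the diazo carbon C8, which holds one hydrogen and the two nitrogens N9 and N2 in a row. On the right side C1 is bonded to C8, C3 and C8 are joined by a double bond, C3 keeps its oxygen, and the two nitrogens have left as dinitrogen. So C1-C8 forms, C1-C3 breaks, C8-N9 breaks, C3-C8 rises to a double bond, and N9-N2 rises to a triple bond.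

The forecaster reasoned that a carbon next to a heteroatom should migrate reasonably well. It thought the help from this nitrogen would be modest because its lone pair would be tied up in the amide. It reasoned that the carbonyl group on C3 would keep the diazo compound stable, so the nitrogen would have to be pushed off against some resistance. The forecaster inferred a barrier height from these points. It expected C8-N9 to be stretched but unbroken at the saddle point. It expected the new C1-C8 bond to be partly formed and still longer than a normal single bond. The forecaster guessed a length for each of these two bonds. It argued that the energy released on forming dinitrogen and the cumulated unit should keep the transition state from being very late. The forecaster concluded that the geometry should lie about midway between the two sides, and that the transition state should be central.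

Now the calculation. Energies are given in electronic energy at ωB97M-V/def2-TZVP//B3LYP-D3(BJ)/def2-SVP in the gas phase, unless something else is named, and a barrier is counted from the reactant at its lowest located minimum. Start with the whole step, which comes to a reaction energy of -32.9 kcal/mol in electronic energy between the separate, relaxed molecules of the two sides at ωB97M-V/def2-TZVP//B3LYP-D3(BJ)/def2-SVP in the gas phase. For the climb itself, the calculation gives a barrier of 37.9 kcal/mol in electronic energy above the reactant at its lowest located minimum at ωB97M-V/def2-TZVP//B3LYP-D3(BJ)/def2-SVP in the gas phase. The blind forecast of 28.0 kcal/mol for the barrier in electronic energy above the reactant at its lowest located minimum at ωB97M-V/def2-TZVP//B3LYP-D3(BJ)/def2-SVP in the gas phase was 9.9 kcal/mol too low.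

The structure at the top of that climb has a single imaginary frequency of 359i cm-1. The bond to the leaving nitrogen is the place to look next. It starts at a C8-N9 distance of 1.31 Å at the reactant end of the path and stands at a C8-N9 distance of 2.07 Å at the transition state. The forecast of 1.80 Å for C8-N9 was 0.27 Å too short.

Next comes the bond that C1 makes to its new neighbour. It is headed for a C1-C8 distance of 1.52 Å at the product end of the path, and the optimised structure has a C1-C8 distance of 2.27 Å at the transition state. The forecast of 2.05 Å for C1-C8 was 0.22 Å too short. The bond that C1 gives up runs from a C1-C3 distance of 1.54 Å at the reactant end of the path to a C1-C3 distance of 1.66 Å at the transition state.

Bond orders and charges come next: charges are IAO charges and bond orders are Wiberg bond orders in the IAO basis, at B3LYP-D3(BJ)/def2-SVP. Among the bonds that break, the calculation has C8-N9 with a bond order of 0.28 at the transition state and C1-C3 with a bond order of 0.71. The new bond shows C1-C8 with a bond order of 0.16. The two remaining bonds on the list show C3-C8 with a bond order of 1.48 and N9-N2 with a bond order of 2.88. At the diazo end, N9 goes from a charge of 0.26 e on N9 at the reactant end of the path to a charge of 0.03 e on N9 at the transition state. Its neighbour C8 goes from a charge of -0.30 e on C8 at the reactant end of the path to a charge of -0.25 e on C8 at the transition state.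

Counted as progress, C8-N9 has covered 79% of the way to its product bond order. For the migrating carbon, C1-C8 has covered 16% of the way to its product bond order, and C1-C3 has covered 24% of the way to its product bond order. The three forming and breaking bonds have made 40% of their change in bond order on average. The motion over the top can be split up the same way: C8-N9 makes up 78% of the stretching of the three forming and breaking bonds in the imaginary mode. C1-C8 makes up 15% of the stretching of the three forming and breaking bonds in the imaginary mode, and C1-C3 makes up 7% of the stretching of the three forming and breaking bonds in the imaginary mode. Along the path the bonds change in one stage. As for the sequence, along the path C1-C8 lags behind C8-N9, and along the path C1-C3 lags behind C8-N9.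

On the look of the whole structure, the blind forecast that the transition state would be central does not hold: this is an early transition state.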